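The forecaster could see the structures, the bonds that change, the level of theory and the medium, and it could see no number from the calculation. The whole step, with labels on the reacting atoms, is drawn as `C[n:1]1[cH:8][c:2](O)o[c:6]1=O>>C/[N:1]=[CH:8]/[C@@:2]1(O)O[C:6]1=O`.

What does the drawing say? The reactant is a five-membered ring that holds one nitrogen, one oxygen and three carbons. N1 bears the methyl group, C2 bears the hydroxyl group, and C6 is the carbonyl carbon, bonded to N1 and to the ring oxygen. C8 carries the one ring hydrogen and stands between N1 and C2. The product holds a three-membered ring of two carbons and one oxygen. C2 and C6 are its carbons, and C6 still carries its carbonyl oxygen. C2 keeps its hydroxyl group and still holds C8, and C8 is joined to N1, which keeps its methyl group and stands outside any ring.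

Which bonds change? C6-C2 forms and N1-C6 breaks. N1-C8 rises to a double bond, and C2-C8 drops to a single bond. In the drawing the carbonyl carbon moves from N1 to C2, and the ring oxygen stays bonded to both C2 and C6.

What should such a step cost? The forecaster reasoned that the reactant would lose the delocalisation over its ring. It reasoned too that the nitrogen lone pair would stop feeding into the carbonyl group. The product was thought to pay for a tight three-membered ring with the ester oxygen forced into it. The forecaster argued that nothing on C2 or N1 should offset those losses. It concluded that the reaction should be strongly uphill and that the transition state should lie late, close to the product in shape. The forecaster pictured the new C6-C2 bond as fairly short at that point, and it pictured N1-C6 as well stretched. It guessed a value for the barrier and a distance for each of these two bonds.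

How high is the saddle point? Barriers are counted from the minimum at the reactant end of the path; unless something else is named they are given in electronic energy, in the gas phase, at ωB97M-V/def2-TZVP//B3LYP-D3(BJ)/def2-SVP. The barrier in electronic energy above the minimum at the reactant end of the path in the gas phase, always with the saddle point and the minima on both sides as optimised at B3LYP-D3(BJ)/def2-SVP, comes to 88.0 kcal/mol at B3LYP-D3(BJ)/def2-SVP, 89.9 kcal/mol at M06-2X/def2-TZVP and 88.1 kcal/mol at ωB97M-V/def2-TZVP. The blind forecast of 55.0 kcal/mol for the barrier in electronic energy above the minimum at the reactant end of the path at ωB97M-V/def2-TZVP//B3LYP-D3(BJ)/def2-SVP in the gas phase lies 33.1 kcal/mol under the calculated value. The step as a whole carries a 42.7 kcal/mol reaction energy in electronic energy between the minima at the two ends of the path at ωB97M-V/def2-TZVP//B3LYP-D3(BJ)/def2-SVP in the gas phase.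

What does the new bond look like at the saddle point? In the reactant C6 and C2 both carry the ring oxygen, with a bond yet to form between them. The product has C6-C2 at 1.47 Å at the product end of the path. The optimised saddle point has C6-C2 at 1.84 Å at the transition state. The forecast of 1.85 Å for C6-C2 is 0.01 Å longer than the calculated value and counts as a hit.

And the bond that breaks? It starts as the ring bond between the nitrogen and the carbonyl carbon, with N1-C6 at 1.37 Å at the reactant end of the path. The saddle point then shows N1-C6 at 1.98 Å at the transition state. The forecast of 1.85 Å for N1-C6 is 0.13 Å shorter than the calculated value and counts as a hit.

What do the electrons do at that point? By bond order is meant the Wiberg bond order in the IAO basis, by charge the IAO charge, at B3LYP-D3(BJ)/def2-SVP. The two bonds that form and break come out with a bond order of 0.37 for C6-C2 at the transition state and a bond order of 0.40 for N1-C6. The two bonds within the chain of N1, C8 and C2 stand at a bond order of 1.59 for N1-C8 and a bond order of 1.26 for C2-C8. The carbonyl carbon goes from 0.54 e on C6 at the reactant end of the path to 0.58 e on C6 at the transition state. The nitrogen goes from -0.15 e on N1 at the reactant end of the path to -0.24 e on N1 at the transition state. The carbon that receives the new bond goes from 0.36 e on C2 at the reactant end of the path to 0.19 e on C2 at the transition state.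

How far along the way does the saddle point stand? The path runs in one stage. C6-C2 has covered 41% of the way to its product bond order at the transition state, and N1-C6 has covered 67% of the way to its product bond order. N1-C6 is further along than C6-C2 at the transition state. On average the two forming and breaking bonds stand at 54% of their change in bond order at the transition state, and the saddle point has a synchronicity of 0.75 at the transition state. The blind forecast that the transition state would be late does not hold: this is a central transition state.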